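`N#C[C:9]#[N+:2][O-:1].CN(C)C(=O)[C:8]#[N:5]`

I start with the atoms that react. C9 carries a cyano group and is triply bonded to N2. N2 carries the positive charge, and O1, bonded to N2, carries the negative one. In the other molecule C8 is triply bonded to N5, and C8 also bears the carbonyl carbon of a dimethylamide group. The reaction as drawn is `N#C[C:9]#[N+:2][O-:1].CN(C)C(=O)[C:8]#[N:5]>>CN(C)C(=O)[c:8]1[o:1][n:2][c:9](C#N)[n:5]1`. I read the right side now. Two bonds form, C9-N5 and O1-C8. The new ring holds five atoms, O1, N2, C9, N5 and C8, with the cyano group on C9 and the dimethylamide group on C8. The step drawn here, read from left to right, is a 1,3-dipolar cycloaddition of a nitrile oxide to a cyano group.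

Now my questions. How high is the barrier to closing this ring? Counted from where? And how does the figure move with the level of theory on the same structures? I fix the convention. Unless the sentence names something else, read every energy as electronic energy at ωB97M-V/def2-TZVP on geometries from B3LYP-D3(BJ)/def2-SVP in the gas phase and every barrier as measured from the separated molecules. The calculation gives this step a barrier that comes to 14.2 kcal/mol in electronic energy above the separated molecules at ωB97M-V/def2-TZVP//B3LYP-D3(BJ)/def2-SVP in the gas phase.

The two partners also form a complex, and that minimum is a starting point of its own. The same saddle point carries a barrier that comes to 19.0 kcal/mol in electronic energy above the complex of the two partners at ωB97M-V/def2-TZVP//B3LYP-D3(BJ)/def2-SVP in the gas phase. How far apart do the two zeros lie at the level of the geometries? Counted from the complex of the two partners the barrier in electronic energy at B3LYP-D3(BJ)/def2-SVP in the gas phase is 5.9 kcal/mol higher than counted from the separated molecules. The depth of the complex is no sharp number here: in a double-zeta basis close partners borrow each other's basis functions, and that lowers both the complex and the transition state by a few kcal/mol against the separated molecules.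

Now I hold the structures fixed and change the level alone. One set of structures, the saddle point and the minima on both sides as optimised at B3LYP-D3(BJ)/def2-SVP, gives a barrier in electronic energy above the separated molecules in the gas phase of 11.8 kcal/mol at B3LYP-D3(BJ)/def2-SVP, 15.1 kcal/mol at B3LYP/6-31G(d), 13.7 kcal/mol at B3LYP-D3(BJ)/def2-TZVP and 14.2 kcal/mol at ωB97M-V/def2-TZVP. I take the shifts one at a time, each against the level of the geometries. From B3LYP-D3(BJ)/def2-SVP to B3LYP/6-31G(d)//B3LYP-D3(BJ)/def2-SVP the barrier, counted from the separated molecules, rises by 3.3 kcal/mol; both barriers are in electronic energy in the gas phase. Next, from B3LYP-D3(BJ)/def2-SVP to B3LYP-D3(BJ)/def2-TZVP//B3LYP-D3(BJ)/def2-SVP the barrier, counted from the separated molecules, rises by 1.9 kcal/mol; both barriers are in electronic energy in the gas phase.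

One thing remains: where the step leads, the closed ring. The step has a -41.4 kcal/mol reaction energy in electronic energy between the minima at the two ends of the path at B3LYP-D3(BJ)/def2-SVP in the gas phase. It also has a -51.6 kcal/mol reaction energy in electronic energy between the minima at the two ends of the path at ωB97M-V/def2-TZVP//B3LYP-D3(BJ)/def2-SVP in the gas phase.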